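Start with what the forecaster could see, and what not. It had the two drawn reactants, the drawn product, the list of bonds that change, and the question; it had no number from any calculation. You have the same drawing before you: `CC(C)[C:3]#[N+:5][O-:9].C/[CH:6]=[CH:7]/C>>CC(C)[C:3]1=[N:5][O:9][C@H:7](C)[C@H:6]1C`. For names, partner A is `CC(C)[C:3]#[N+:5][O-:9]`, which bears C3, N5 and O9, and partner B is `C/[CH:6]=[CH:7]/C`, which bears C6 and C7. What must happen? C3-C6 forms and O9-C7 forms, and the product is a ring of five atoms that contains C3, N5, O9, C7 and C6. The isopropyl group stays on C3, and each of C6 and C7 keeps its methyl group.

How did the forecaster get from there to a barrier? The forecaster reasoned that the alkyl groups on both molecules should make this alkene react with some added difficulty. It expected the climb to sit somewhat above that of an unsubstituted alkene. On the geometry, the forecaster pictured both new bonds as still long at the saddle point compared with their final single-bond lengths. It expected the carbon-carbon contact to be the shorter of the two and the carbon-oxygen contact somewhat longer. And the position along the path? The forecaster argued that the reaction should release a great deal of energy, since two new single bonds would be paid for with pi bonding only. From this it expected an early transition state.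

Now to the calculation, and geometry comes before energy. At the optimised saddle point the reacting atoms form a ring of five atoms, and the carbon-carbon contact there shows a C3-C6 distance of 2.20 Å at the transition state. The forecast of 2.20 Å for C3-C6 came out exactly right, which counts as a hit. Where does that contact end up? The same pair of atoms reaches a C3-C6 distance of 1.52 Å at the product end of the path.

Turn to the oxygen end. Here the saddle point has an O9-C7 distance of 2.37 Å at the transition state. On this second contact, the forecast of 2.35 Å for O9-C7 came out 0.02 Å too short, which counts as a hit. In the ring as finally made you find an O9-C7 distance of 1.45 Å at the product end of the path.

How high is the climb? A word on conventions: what follows is electronic energy at ωB97M-V/def2-TZVP on geometries from B3LYP-D3(BJ)/def2-SVP in the gas phase wherever nothing else is named, with each barrier counted from the separated molecules. Several methods were tried on the same geometries. Across them, the barrier in electronic energy above the separated molecules in the gas phase, always with the saddle point and the minima on both sides as optimised at B3LYP-D3(BJ)/def2-SVP, comes to 10.0 kcal/mol at B3LYP-D3(BJ)/def2-SVP, 8.7 kcal/mol at B3LYP-D3(BJ)/6-31G(d), 12.7 kcal/mol at B3LYP-D3(BJ)/def2-TZVP, 10.4 kcal/mol at PBE0-D3(BJ)/def2-SVP and 14.6 kcal/mol at ωB97M-V/def2-TZVP. As for the height, the blind forecast of 14.0 kcal/mol for the barrier in electronic energy above the separated molecules at ωB97M-V/def2-TZVP//B3LYP-D3(BJ)/def2-SVP in the gas phase came out 0.6 kcal/mol too low, which counts as a hit. The far side of the hill is also computed, as a reaction energy in electronic energy between the separate, relaxed molecules of the two sides at ωB97M-V/def2-TZVP//B3LYP-D3(BJ)/def2-SVP in the gas phase that comes to -49.5 kcal/mol.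

How far have the bonds come at the top? You need one definition for that: by bond order is meant the Wiberg bond order in the IAO basis, by charge the IAO charge, at B3LYP-D3(BJ)/def2-SVP. For the carbon-carbon bond, C3-C6 has covered 31% of the way to its product bond order at the transition state, and for the carbon-oxygen bond, O9-C7 has covered 23% of the way to its product bond order. Across the pair, on average the two forming bonds stand at 27% of their change in bond order. The alkene bond itself shows a C6-C7 bond order of 1.62. That brings you to the position of the saddle point on the path: the blind forecast that the transition state would be early holds: the transition state is early.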